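Notes to self on `C[N:7]=[N+:5]=[N-:8].CC(=O)O[CH:1]=[C:3](C)C>>CC(=O)O[C@H:1]1[N:8]=[N:5][N:7](C)[C:3]1(C)C`. Start with what sits where. In `C[N:7]=[N+:5]=[N-:8]` the methyl group is on N7, N5 is the middle nitrogen and N8 is the free end. In `CC(=O)O[CH:1]=[C:3](C)C` C1 carries the acetoxy oxygen and one hydrogen, while C3 carries two methyl groups. Two new bonds: N7-C3 forms and N8-C1 forms. The ring in `CC(=O)O[C@H:1]1[N:8]=[N:5][N:7](C)[C:3]1(C)C` has five members, and C3 in it is a quaternary carbon next to the methylated N7.

Before any number, the blind forecast. The forecaster reasoned that the acetoxy oxygen pushes electron density toward C3, so that pairing C3 with N7 and C1 with N8 should suit the polarities of both partners, but here it mistook N7 for the azide's electrophilic end, which is the terminal N8. It reasoned that an alkene enriched in this way would not be strongly accelerated toward the azide. The forecaster judged methyl azide a sluggish dipole, and it thought the two methyl groups on C3 would get in the way of the methyl-bearing N7. The barrier was therefore expected to lie somewhat above that of a simple azide plus alkene case. For the reaction energy, the forecaster argued that trading two pi bonds for two sigma bonds should release plenty of energy. It thought the quaternary carbon and the lost substituent stabilisation of the alkene would take some of that back.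

Now the conventions: barriers are counted from the separated molecules; unless something else is named they are given in electronic energy, in the gas phase, at ωB97M-V/def2-TZVP//B3LYP-D3(BJ)/def2-SVP. For the saddle point, a ring of five reacting atoms, the calculation finds a 22.3 kcal/mol barrier in electronic energy above the separated molecules at ωB97M-V/def2-TZVP//B3LYP-D3(BJ)/def2-SVP in the gas phase. On the barrier, the blind forecast of 26.0 kcal/mol for the barrier in electronic energy above the separated molecules at ωB97M-V/def2-TZVP//B3LYP-D3(BJ)/def2-SVP in the gas phase came out 3.7 kcal/mol too high. The product side comes out with a -32.4 kcal/mol reaction energy in electronic energy between the separate, relaxed molecules of the two sides at ωB97M-V/def2-TZVP//B3LYP-D3(BJ)/def2-SVP in the gas phase. The blind forecast of -27.0 kcal/mol for the reaction energy in electronic energy between the separate, relaxed molecules of the two sides at ωB97M-V/def2-TZVP//B3LYP-D3(BJ)/def2-SVP in the gas phase came out 5.4 kcal/mol too high.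

Next, the starting point of the count. The same saddle point also carries a 26.1 kcal/mol barrier in electronic energy above the complex of the two partners at ωB97M-V/def2-TZVP//B3LYP-D3(BJ)/def2-SVP in the gas phase. At the level of the geometry itself, counted from the complex of the two partners the barrier in electronic energy at B3LYP-D3(BJ)/def2-SVP in the gas phase is 5.1 kcal/mol higher than counted from the separated molecules. The depth of the complex is no sharp number here: in a double-zeta basis close partners borrow each other's basis functions, and that lowers both the complex and the transition state by a few kcal/mol against the separated molecules.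

Last, the level of theory, with the geometries kept fixed: on the geometries optimised at B3LYP-D3(BJ)/def2-SVP, the saddle point's and those of the minima on both sides, the barrier in electronic energy above the separated molecules in the gas phase comes to 16.3 kcal/mol at B3LYP-D3(BJ)/def2-SVP, 15.8 kcal/mol at B3LYP-D3(BJ)/6-31G(d), 21.2 kcal/mol at M06-2X/6-311+G(d,p), 20.5 kcal/mol at ωB97X-D/def2-SVP and 22.3 kcal/mol at ωB97M-V/def2-TZVP. Shifts against the geometry's own level, one by one: set against B3LYP-D3(BJ)/def2-SVP, B3LYP-D3(BJ)/6-31G(d)//B3LYP-D3(BJ)/def2-SVP moves the barrier, counted from the separated molecules, by 0.5 kcal/mol, which counts as about the same, both in electronic energy in the gas phase. Then set against B3LYP-D3(BJ)/def2-SVP, ωB97X-D/def2-SVP//B3LYP-D3(BJ)/def2-SVP raises the barrier, counted from the separated molecules, by 4.2 kcal/mol, both in electronic energy in the gas phase. Finally, set against B3LYP-D3(BJ)/def2-SVP, M06-2X/6-311+G(d,p)//B3LYP-D3(BJ)/def2-SVP raises the barrier, counted from the separated molecules, by 4.9 kcal/mol, both in electronic energy in the gas phase.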